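`C=[C:9](NC)[NH:7]C.N=[CH2:5]`

Take the ring of four reacting atoms at the saddle point, C9, H5, C5 and N7, and look at the reaction that brings them into it: `C=[C:9](NC)[NH:7]C.N=[CH2:5]>>C=[CH:9]NC.[H]/N=[CH:5]\[NH:7]C`. A carbon-hydrogen bond forms, a carbon-nitrogen bond forms, a carbon-hydrogen bond breaks and a carbon-nitrogen bond breaks: this step and the other members of its class, steps that start from two molecules, taken from a public data set and computed anew, share this pattern of bonds. The class takes in which changing bonds share an atom and leaves out all else in a structure; in size the members go up to 9 non-hydrogen atoms.

What do you have on the left? The molecule `C=[C:9](NC)[NH:7]C` is an alkene, and its inner carbon, C9, carries three things: a methylene end through the double bond, a methylamino group, and another methylamino group whose nitrogen is N7. Besides its bond to C9, N7 holds a methyl group and one hydrogen. The partner, `[CH2:5]=N`, is an imine of one carbon: C5 bears a double bond to a nitrogen with one hydrogen on it, and two hydrogens of its own, of which one is H5. Any formal charges? None, on either side of the arrow.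

Which bonds change? Go round the ring once with me. C9-H5 forms and C5-H5 breaks: H5 changes its carbon. N7-C5 forms and N7-C9 breaks: N7 changes its carbon as well.

What is new on the right? In `C=[CH:9]NC`, you find the former H5 on C9, in the place where N7 stood. In `[H]/N=[CH:5]\[NH:7]C`, you find N7 on C5, and that one carbon now bears two nitrogens and a single hydrogen.

Measured from the separated molecules, the two barriers share one level, B3LYP-D3(BJ)/def2-SVP, which also gave geometries and harmonic frequencies; each gas counts as ideal, 1 atm, 298.15 K; in this class two molecules meet at the saddle point. To the electronic barrier are added the changes in zero-point energy and thermal enthalpy and the entropy term, which is minus the temperature times the change in entropy. This step has an electronic barrier of 73.8 kcal/mol; in free energy it stands at 84.3 kcal/mol: a correction of +10.5 kcal/mol. Taken alone the entropy term amounts to +12.5 kcal/mol; joining two freely moving molecules into one unit at the saddle point trades translation and rotation for vibration. Four in five of 60 counted steps of the class show a correction from +8.1 kcal/mol to +12.3 kcal/mol, median +11.3 kcal/mol; this step's correction lies inside that range. The rule to carry over: electronic barrier plus 11.3 kcal/mol gives the barrier in free energy, within 3.2 kcal/mol for at least four in five counted steps. On this step the rule predicts 85.1 kcal/mol, the calculation finds 84.3 kcal/mol, 0.8 kcal/mol away, inside the margin.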